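How high is the barrier of this step, and how far does that number differ from level to level?

Let us begin with the drawing, and read it slowly: `COc1cccc(C[S@@H+:6][Si-:3](C)C)c1>>COc1cccc(C[S:6][SiH:3](C)C)c1`. On the left, S6 carries H6 and a methylene group, and that methylene group leads to a benzene ring with a methoxy group on it. S6 is also bonded to Si3, which carries two methyl groups. The formal charges are plus on S6 and minus on Si3. On the right, both charges are gone, and the former H6 stands on Si3, next to the two methyl groups and S6. So Si3-H6 forms and S6-H6 breaks. The methoxy-bearing ring and the methyl groups keep their bonds from one side to the other.

As drawn, from left to right, this step is a shift of a hydrogen from sulfur to silicon in the Lewis adduct of a silylene with a single thiol molecule, the second half of the insertion into the S-H bond, computed in the gas phase.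

The saddle point and the minima on both sides were optimised at B3LYP-D3(BJ)/def2-SVP, and every other level here is a single point on those geometries. That leaves three open questions. How high does the saddle point stand above the reactant? What does each of the other levels do to that barrier? And what becomes of the reaction energy?

One convention holds from here on: unless something else is named, an energy here is an electronic energy at B3LYP-D3(BJ)/def2-SVP in the gas phase and a barrier is counted from the reactant at its lowest located minimum.

Let us take the shifts before the barriers, going one functional after another and one basis set after the other. To begin with, set against B3LYP-D3(BJ)/def2-SVP, M06-2X/6-31G(d)//B3LYP-D3(BJ)/def2-SVP raises the barrier, counted from the reactant at its lowest located minimum, by 4.1 kcal/mol; both barriers are in electronic energy in the gas phase. Then the basis set changes, and set against B3LYP-D3(BJ)/def2-SVP, M06-2X/6-311+G(d,p)//B3LYP-D3(BJ)/def2-SVP raises the barrier, counted from the reactant at its lowest located minimum, by 3.2 kcal/mol; both barriers are in electronic energy in the gas phase. The remaining two levels form a pair of their own. For the opening one of the pair, set against B3LYP-D3(BJ)/def2-SVP, ωB97X-D/def2-SVP//B3LYP-D3(BJ)/def2-SVP raises the barrier, counted from the reactant at its lowest located minimum, by 1.8 kcal/mol; both barriers are in electronic energy in the gas phase. For its partner, set against B3LYP-D3(BJ)/def2-SVP, ωB97X-D/def2-TZVP//B3LYP-D3(BJ)/def2-SVP raises the barrier, counted from the reactant at its lowest located minimum, by 2.1 kcal/mol; both barriers are in electronic energy in the gas phase.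

Now for the barriers themselves, in the same order, with the level of the geometry at the head. The calculation gives this step a barrier that comes to 9.9 kcal/mol in electronic energy above the reactant at its lowest located minimum at B3LYP-D3(BJ)/def2-SVP in the gas phase. Next in the sequence comes a barrier that comes to 14.0 kcal/mol in electronic energy above the reactant at its lowest located minimum at M06-2X/6-31G(d)//B3LYP-D3(BJ)/def2-SVP in the gas phase. The step then shows a barrier that comes to 13.1 kcal/mol in electronic energy above the reactant at its lowest located minimum at M06-2X/6-311+G(d,p)//B3LYP-D3(BJ)/def2-SVP in the gas phase. After that stands a barrier that comes to 11.7 kcal/mol in electronic energy above the reactant at its lowest located minimum at ωB97X-D/def2-SVP//B3LYP-D3(BJ)/def2-SVP in the gas phase. The sequence closes with a barrier that comes to 12.0 kcal/mol in electronic energy above the reactant at its lowest located minimum at ωB97X-D/def2-TZVP//B3LYP-D3(BJ)/def2-SVP in the gas phase.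

That leaves the third question, on the two ends of the path, and we keep the same order of levels. At the head stands a reaction energy of -54.4 kcal/mol in electronic energy between the reactant and the product, each at its lowest located minimum at B3LYP-D3(BJ)/def2-SVP in the gas phase. Next comes a reaction energy of -57.6 kcal/mol in electronic energy between the reactant and the product, each at its lowest located minimum at M06-2X/6-31G(d)//B3LYP-D3(BJ)/def2-SVP in the gas phase. Then the step shows a reaction energy of -55.0 kcal/mol in electronic energy between the reactant and the product, each at its lowest located minimum at M06-2X/6-311+G(d,p)//B3LYP-D3(BJ)/def2-SVP in the gas phase. After that the calculation has a reaction energy of -58.2 kcal/mol in electronic energy between the reactant and the product, each at its lowest located minimum at ωB97X-D/def2-SVP//B3LYP-D3(BJ)/def2-SVP in the gas phase. The sequence closes with a reaction energy of -59.3 kcal/mol in electronic energy between the reactant and the product, each at its lowest located minimum at ωB97X-D/def2-TZVP//B3LYP-D3(BJ)/def2-SVP in the gas phase.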